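Start at the sulfur, and tell me what you see on it. In `C[S@+:3]([CH2-:1])[CH2:9][CH2:7]C#N`, S3 carries the formal positive charge and bears a methyl group, the methylene carbon C1 with the formal negative charge, and the chain carbon C9. Next door to C9 stands C7, which bears the cyano group and two hydrogens, one of them H7. Now the whole step: `C[S@+:3]([CH2-:1])[CH2:9][CH2:7]C#N>>C[S:3][CH3:1].N#C[CH:7]=[CH2:9]`. As drawn, from left to right, this step is an alpha',beta elimination of a free sulfonium ylide over five centres, the ylide carbon taking the beta hydrogen, giving an alkene and a sulfide. Which bonds change? H7-C7 breaks, C9-S3 breaks, and H7-C1 is the new bond. What comes out? C1 now bears three hydrogens, giving the neutral sulfide `C[S:3][CH3:1]`, with S3 between two methyl groups. On the other side, C7-C9 rises to a double bond, giving `[CH2:9]=[CH:7]C#N`, where C9 is a methylene end and C7 bears one hydrogen and the cyano group. At the saddle point, the reacting atoms form a ring of five atoms. The geometries come from B3LYP-D3(BJ)/def2-SVP; the barriers, electronic energies in the gas phase, count from the reactant at its lowest located minimum. The barrier of this step: 6.9 kcal/mol at B3LYP-D3(BJ)/def2-SVP; 9.8 kcal/mol at B3LYP-D3(BJ)/def2-TZVP; the move, +2.9 kcal/mol. The class's own record, 62 steps computed alike: a median move of +3.5 kcal/mol, eight of ten from +3.1 kcal/mol to +4.0 kcal/mol: this step lies under the lower end of that span. The B3LYP-D3(BJ)/def2-TZVP barrier of a next step computed alike is estimated from its B3LYP-D3(BJ)/def2-SVP barrier by adding the class's median, and 0.5 kcal/mol is the allowance: for eight of ten or more of the counted steps the allowance was enough. Before anything is added, this step's two barriers stand 2.9 kcal/mol apart; the sum with the median is 10.4 kcal/mol, 0.6 kcal/mol the distance left: outside the allowance. This step is one of the 62 steps counted.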